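`N#C[C:2]1=[C:3](C#N)[C@H:10]2[CH2:6][CH2:5][C@@H:7]1[CH:4]=[C:11]2c1ccoc1`

Reading the groups off the drawing: a cyano group on C2, a second cyano group on C3, and a furan ring on C11, in the reaction `N#C[C:2]1=[C:3](C#N)[C@H:10]2[CH2:6][CH2:5][C@@H:7]1[CH:4]=[C:11]2c1ccoc1>>N#C[c:2]1[c:3](C#N)[cH:10][c:11](-c2ccoc2)[cH:4][cH:7]1.[CH2:6]=[CH2:5]`. As drawn, from left to right, this step is a retro-Diels-Alder loss of an alkene from a bicyclooctadiene to an arene.

The furan is joined to C11 through a ring carbon that is not bonded to its oxygen. The reactant `N#C[C:3]1=[C:2](C#N)[C@H:7]2[CH:4]=[C:11](c3ccoc3)[C@@H:10]1[CH2:6][CH2:5]2` has two bridgehead carbons, C7 and C10, each bearing one hydrogen. Three bridges of two carbons join them. One bridge is C2 and C3, double-bonded to each other, with C2 on C7 and C3 on C10. The second is C4 and C11, also double-bonded, with C4 on C7 and C11 on C10. The third is the saturated pair of methylene carbons C5 and C6, with C5 on C7 and C6 on C10.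

The neighbours of the bridgeheads differ as drawn. C10 has C3 and C11, both substituted, while C7 has C2, with its cyano group, and C4, which bears one hydrogen.

Two bonds break, C10-C6 and C7-C5, one at each bridgehead, both in the saturated bridge. C5-C6 rises to a double bond, and that pair of carbons is the ethene `C=C`. C10-C3, C10-C11, C2-C7 and C7-C4 each gain double-bond character. C3-C2 and C4-C11, the two double bonds of the reactant, give up double-bond character.

What is new in `N#C[c:2]1[cH:7][cH:4][c:11](-c2ccoc2)[cH:10][c:3]1C#N` is the benzene ring on C2, C3, C10, C11, C4 and C7: cyano groups on the neighbours C2 and C3, the furan on C11, para to C2, and one hydrogen each on C4, C7 and C10.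

B3LYP-D3(BJ)/def2-SVP, gas phase, for energies, geometries and harmonic frequencies alike; in this class one molecule passes through the saddle point, and both barriers count from the reactant at its lowest located minimum. Zero-point energy is what a molecule's vibrations keep at absolute zero; a barrier takes in its change from starting point to saddle point. The barrier goes from 31.2 kcal/mol in electronic energy to 28.2 kcal/mol with zero-point energy: by -3.0 kcal/mol. 113 reactions counted for the class: a median correction of -2.7 kcal/mol, four in five between -3.0 kcal/mol and -2.5 kcal/mol. Taking 2.7 kcal/mol off the electronic barrier of each of these reactions gave the one with zero-point energy to within 0.3 kcal/mol in at least four cases in five: the margin to keep. Here: 28.5 kcal/mol with the median correction, 28.2 kcal/mol by the calculation: 0.3 kcal/mol apart, inside the margin.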